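`Fc1ccc([C:4]2=[C:10](Cl)[C:3](=[O:7])[C:1](=[O:5])[O:6]2)cc1>>[O+:5]#[C-:1].Fc1ccc([C:4](=[O:6])[C:10](Cl)=[C:3]=[O:7])cc1`

`CC(=O)OC[C:4]1=[C:10](Cl)[C:3](=[O:7])[C:1](=[O:5])[O:6]1>>CC(=O)OC[C:4]([C:10](Cl)=[C:3]=[O:7])=[O:6].[C-:1]#[O+:5]`

The two reactions shown share their class: either one, taken from left to right as drawn, is a loss of carbon monoxide from a furan-2,3-dione to an alpha-oxoketene.

The single change between the two reactions is the group on C4: a 4-fluorophenyl ring in the 4-fluorophenyl member, an acetoxymethyl group in the acetoxymethyl member. On the left-hand side of each reaction stands one molecule, built on a five-membered ring with two adjacent carbonyl groups and a chlorine on the ring alkene. The ring runs from O6 through C1, C3, C10 and C4 back to O6, with O5 on C1 and O7 on C3. On the right-hand side stand two molecules: carbon monoxide, made of C1 and O5, and an open-chain alpha-oxoketene, in which C4 is a ketone carbon bearing O6 and C3 is the ketene carbon bearing O7. In both members the bonds O6-C1 and C1-C3 are gone. C1-O5 rises to a triple bond, O6-C4 rises to a double bond and C3-C10 rises to a double bond, while C10-C4 drops to a single bond. On each side the changed group is bonded directly to C4, an atom whose bonds change. In the 4-fluorophenyl member a ring carbon is the atom bonded to C4, with the fluorine further off at the para position; in the acetoxymethyl member a methylene carbon is bonded to C4, with the ester oxygen and its carbonyl further off. On the right-hand side the group belongs to the alpha-oxoketene, and the carbon monoxide holds no part of it.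

A reaction energy is, for both members, the difference between the separate, relaxed molecules of the two sides, left-hand side subtracted from right-hand side; what is compared throughout is the electronic reaction energy in the gas phase; reactants and products keep the structures optimised at B3LYP-D3(BJ)/def2-SVP, at whichever level their energy is computed; lower means further towards the negative; at 1.0 kcal/mol or less apart, two reaction energies are too close to call. At B3LYP-D3(BJ)/def2-SVP the 4-fluorophenyl member shows a reaction energy of 29.0 kcal/mol, the acetoxymethyl member one of 22.1 kcal/mol: a difference of 6.9 kcal/mol, and the acetoxymethyl member lies lower. At B3LYP-D3(BJ)/def2-TZVP, 22.6 kcal/mol is computed as the reaction energy of the 4-fluorophenyl member, 15.2 kcal/mol as that of the acetoxymethyl member: a difference of 7.4 kcal/mol, and the acetoxymethyl member lies lower. The acetoxymethyl member's reaction energy less the 4-fluorophenyl member's equals the energy of an exchange on paper, in which the acetoxymethyl member's reaction runs forwards and the 4-fluorophenyl member's backwards. The 4-fluorophenyl member's reaction energy shifts by -6.4 kcal/mol between B3LYP-D3(BJ)/def2-SVP and B3LYP-D3(BJ)/def2-TZVP; the acetoxymethyl member's shifts by -6.9 kcal/mol; that takes the difference from -6.9 kcal/mol to -7.4 kcal/mol: a change of 0.5 kcal/mol. For this class the count runs over 345 pairs, which draw on 238 reactions: the median sizes are 6.5 kcal/mol for the shift of a reaction energy and 0.3 kcal/mol for the change of a difference; in eight pairs out of ten the change stays at 0.7 kcal/mol or less; for the 200 pairs that can be ranked at B3LYP-D3(BJ)/def2-SVP, the ranking at B3LYP-D3(BJ)/def2-TZVP is the same in 190, reversed in none and too close to call in 10; this pair is part of that count. For one more pair from the class, the difference at B3LYP-D3(BJ)/def2-SVP is kept as the estimate at B3LYP-D3(BJ)/def2-TZVP, with 0.7 kcal/mol either way covering eight cases out of ten; in 190 of the 200 ranked pairs the lower member stays the same; for a single reaction energy the median shift is 6.5 kcal/mol, two times the difference's 0.3 kcal/mol or more; the accuracy of either level is not what these counts test. The rule, applied to this pair, misses by 0.5 kcal/mol, within the 0.7 kcal/mol allowed; at B3LYP-D3(BJ)/def2-SVP as at B3LYP-D3(BJ)/def2-TZVP, the lower reaction energy belongs to the acetoxymethyl member.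

How often such an estimate holds was counted on some computed cases of the class; for further cases it may hold less often.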